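`Cl/[CH:9]=[CH:5]\[CH:7]=[CH2:4].N#C[C:3]#[C:1]C#N>>N#C[C:3]1=[C:1](C#N)[C@@H:9](Cl)[CH:5]=[CH:7][CH2:4]1`

`CO/[CH:9]=[CH:5]\[CH:7]=[CH2:4].N#C[C:3]#[C:1]C#N>>CO[C@H:9]1[CH:5]=[CH:7][CH2:4][C:3](C#N)=[C:1]1C#N`

Read from left to right, both reactions drawn here are of one class: each is a Diels-Alder reaction with an alkyne as the dienophile.

One change between the two drawings: the chloro member has a chlorine atom on C9, and the methoxy member has a methoxy group on that same atom. The rest of the two drawings is the same. The diene is a chain of four carbons, C9, C5, C7 and C4, drawn with double bonds at C5-C9 and C4-C7 and a single bond at C7-C5. C4 is the bare methylene end; C9 is the substituted end, carrying one hydrogen plus the group. The partner is an alkyne: C3 and C1 joined by a triple bond, each bearing a cyano group. Two new bonds form, C4-C3 and C9-C1, and no bond breaks outright. C4-C7 drops to a single bond, C5-C9 drops to a single bond, C7-C5 rises to a double bond, and C3-C1 is drawn double on the product side. The changed group sits directly on a reacting atom: C9 is the atom that takes on the new bond to C1. Each product is a six-membered ring of C1, C3, C4, C7, C5 and C9, with C4 now a ring methylene, the cyano groups still on C1 and C3, and the group on C9.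

The zero of both barriers is the separated molecules; both kinds of energy are computed on one set of geometries, optimised at B3LYP-D3(BJ)/def2-SVP, with the harmonic frequencies from there; at 1.0 kcal/mol or less a gap counts as too close to call; all barriers here come from one level, B3LYP-D3(BJ)/def2-SVP, in the gas phase; the free energies are for 298.15 K, each molecule taken as an ideal gas at 1 atm; from two separated molecules a barrier in free energy also counts the free motion that is lost when the two move as one at the saddle point, which the electronic energy leaves out.

The barriers in electronic energy are 17.2 kcal/mol for the chloro member and 9.2 kcal/mol for the methoxy member, a gap of 8.0 kcal/mol with the methoxy member as the lower.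

In free energy the barrier is 29.3 kcal/mol for the chloro member and 22.5 kcal/mol for the methoxy member; the gap is 6.8 kcal/mol, and the lower barrier is the methoxy member's.

The barriers move by +12.1 kcal/mol for the chloro member and by +13.3 kcal/mol for the methoxy member between electronic energy and free energy; the gap, the methoxy member's barrier less the chloro member's, goes from -8.0 kcal/mol to -6.8 kcal/mol: a move of 1.2 kcal/mol.

Across 67 counted pairs of 89 reactions in this class, by size, the median move is 12.2 kcal/mol for a barrier and 0.3 kcal/mol for a gap, and eight gaps of ten move by 0.7 kcal/mol or less; of the 44 pairs whose gap is called in electronic energy, the order in free energy is the same in 41, the reverse in none and too close to call in 3; this pair is one of those counted.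

Should a further pair of this class come up, the gap in free energy is usually found within 0.7 kcal/mol of the gap in electronic energy; a barrier by itself moves by 12.2 kcal/mol in the median, at least twice as far as a gap (0.3 kcal/mol); these numbers are on the change of the kind of energy alone, not on how true the harmonic treatment is.

Worked on this pair: a move of 1.2 kcal/mol, beyond the allowance of 0.7 kcal/mol; and the order stands: the lower barrier is the methoxy member's in electronic energy and in free energy.

How often such an estimate holds was counted on some computed cases of the class; for further cases it may hold less often.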